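Groups at the reacting atoms, as drawn in `C[S@@:5](=[N:8]C(=O)c1ccoc1)[C:2](C)(C)[CH3:4]>>C[S:5][NH:8]C(=O)c1ccoc1.C[C:2](C)=[CH2:4]`: S5 carries a methyl group and C2, and it is double-bonded to N8. N8 carries a carbonyl group, and the carbonyl carbon is bonded to a furan ring at its beta position. C2 carries two methyl groups besides C4, and C4 is a third methyl carbon, the one that holds H4.

As drawn, from left to right, this step is a syn elimination of a sulfilimine over five centres, the nitrogen taking the beta hydrogen, giving an alkene and a sulfenamide.

The left side is a single molecule, the sulfilimine, with S5 drawn as a stereocentre. The right side holds two molecules. The sulfenamide `C[S:5][NH:8]C(=O)c1ccoc1` has S5 bonded to the methyl group and to N8, and N8 bonded to the former H4 and the carbonyl carbon. It is drawn with no stereocentre. The alkene `[CH2:4]=[C:2](C)C` has two methyl groups on C2 and a methylene end at C4. H4-N8 is the new bond to hydrogen, and H4 passes from C4 to N8. H4-C4 breaks. C2-S5 breaks too, which parts the alkene carbons from the sulfur. C4-C2 rises to a double bond. The sulfur-nitrogen bond is drawn double in the sulfilimine and single in the sulfenamide.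

The two levels differ in how the energy is computed, not in the structures: the geometries are those of B3LYP-D3(BJ)/def2-SVP; each reaction energy is taken between the separate, relaxed molecules of the two sides; all energies are electronic energies in the gas phase. The reaction energy of this step is -1.5 kcal/mol at B3LYP-D3(BJ)/def2-SVP, 0.5 kcal/mol at B3LYP-D3(BJ)/def2-TZVP: the reaction energy shifts by +2.0 kcal/mol; so the reaction energy changes sign with the level. In this class, with 95 steps counted, the median shift is +3.6 kcal/mol and eight of ten fall between +2.5 kcal/mol and +4.8 kcal/mol; this step, one of those counted, lies under that span. For a further step of this class, the reaction energy at B3LYP-D3(BJ)/def2-TZVP is estimated as the one at B3LYP-D3(BJ)/def2-SVP plus 3.6 kcal/mol, usually to within 1.2 kcal/mol, as far as that span reaches from the median; what the margin covers is the shift's spread among the counted steps, not the error of either level. Worked on this step, -1.5 kcal/mol plus 3.6 kcal/mol makes 2.1 kcal/mol, against 0.5 kcal/mol at B3LYP-D3(BJ)/def2-TZVP; the difference, 1.6 kcal/mol, is outside the margin; without the median shift the two values lie 2.0 kcal/mol apart.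

How often such an estimate holds was counted on some computed cases of the class; for further cases it may hold less often.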